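The reaction as drawn is `[CH2:1]=[CH:3][CH:7]=[O:5].C1CO[CH:9]=[CH:6]C1>>C1CO[C@H:9]2[O:5][CH:7]=[CH:3][CH2:1][C@H:6]2C1`. Of the two new bonds, the one from the terminal methylene carbon of the enal to the ring alkene carbon remote from oxygen and the one from the carbonyl oxygen to the alkene carbon next to the ring oxygen, which has come furthest at the transition state?

The enal `[CH2:1]=[CH:3][CH:7]=[O:5]` and the cyclic enol ether `C1CO[CH:9]=[CH:6]C1` join to give the fused bicyclic acetal `C1CO[C@H:9]2[O:5][CH:7]=[CH:3][CH2:1][C@H:6]2C1`. C1-C6 forms and O5-C9 forms, and the reacting atoms close a ring of six atoms in an endo transition state. In the calculation, at the reactant end of the path the two partners lie side by side in one complex.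

The Wiberg bond orders (IAO basis, at B3LYP-D3(BJ)/def2-SVP) of the bonds that change, each at the reactant end of the path, at the transition state and at the product end: C1-C6 0.00, 0.53, 0.99; O5-C9 0.00, 0.18, 0.90; C3-C7 1.05, 1.35, 1.82; C1-C3 1.89, 1.36, 1.03; C7-O5 1.86, 1.56, 1.06; C6-C9 1.82, 1.35, 0.96.

C1-C6 joins the methylene end of the enal to the alkene carbon of the enol ether that bears only carbon neighbours, whereas O5-C9 joins the carbonyl oxygen to the alkene carbon attached to the ring oxygen; among the bonds that form or break the one furthest along at the transition state is C1-C6, which forms, at 53% of its change in bond order; the one least far along is O5-C9, which forms, at 20%.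

Atom by atom, the IAO charge, at B3LYP-D3(BJ)/def2-SVP, in e at the reactant end of the path, the transition state, the product end: C1 -0.22, -0.18, -0.24; C3 -0.19, -0.29, -0.24; C7 0.26, 0.17, 0.05; O5 -0.40, -0.48, -0.36; C6 -0.24, -0.20, -0.13; C9 0.05, 0.17, 0.28.

C9 is the alkene carbon bonded to the ring oxygen of the enol ether, and in the product it is the acetal carbon held between two oxygen atoms; the largest shift toward positive charge among the labelled atoms on the way to the transition state is C9's: 0.12 e. Signs left aside, there is more charge on the labelled atoms at the transition state than at the reactant end of the path or at the product end. Of the whole shift in charge on the labelled atoms about half lies before the transition state.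

Two of the changing bonds end at C9, the new bond to the carbonyl oxygen and the alkene bond of the enol ether. The Wiberg orders of an atom's own changing bonds, summed at the reactant end of the path, then at the transition state, then at the product end: C9 (O5-C9 and C6-C9): 1.82, 1.53, 1.86, with its lowest value at the transition state.

For the cycloaddition of the enal to the enol ether the computation yields a barrier in electronic energy above the separated molecules at ωB97M-V/def2-TZVP//B3LYP-D3(BJ)/def2-SVP in the gas phase that comes to 23.7 kcal/mol.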